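Notes to self on this one. Start at the reactant end of the path, where every bond is still as drawn on the left: `c1coc(-[c:11]2[n:1][n:8][cH:4][n:10][n:5]2)c1.C[C:2]#[CH:6]>>C[C:2]1=[CH:6][C@H:4]2[N:8]=[N:1][C@:11]1(c1ccco1)[N:5]=[N:10]2`

Left side, first molecule: a six-membered ring of four nitrogens and two carbons, with a furan ring hanging on one of the carbons. Going round the ring, the atoms run C11, N1, N8, C4, N10, N5 and back to C11. C11 carries the furan ring and C4 carries a hydrogen, so two nitrogens stand between C11 and C4 whichever way round you go. Second molecule: a three-carbon alkyne with the triple bond C2-C6, a methyl group on C2 and a hydrogen on C6.

Right side: C11 is bonded to C2 and C4 to C6, so two bonds form, C11-C2 and C4-C6. C11 now has four single bonds, to C2, N1, N5 and the furan ring. C4 has bonds to C6, N8, N10 and its hydrogen. Three bridges join C11 and C4 in the drawing: N1-N8 and N5-N10, each drawn as a double bond, and C2-C6, also drawn as a double bond.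

As drawn, from left to right, this step is a Diels-Alder reaction of an azine with an alkyne.

Conventions for these notes. The level is B3LYP-D3(BJ)/def2-SVP in the gas phase, the energies are given in electronic energy and a barrier is counted from the complex of the two partners, unless something else is named. The bond orders are of Wiberg's kind, in the IAO basis and the charges are IAO charges.

Take the two ring carbons C11 and C4 and their distances to C2 and C6 on the climb. At 25% of the stretch of the path in which the bonds change, the electronic energy at B3LYP-D3(BJ)/def2-SVP in the gas phase is 17.9 kcal/mol above the complex of the two partners, with C11-C2 at 2.55 Å (bond order 0.12), C4-C6 at 2.18 Å (0.23).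

Where does the transition state lie? The transition state is reached at 38% of the stretch of the path in which the bonds change.

How high is it? The calculation finds a barrier of 20.5 kcal/mol above the complex of the two partners, in electronic energy at B3LYP-D3(BJ)/def2-SVP in the gas phase. Beside it stands a barrier of 23.0 kcal/mol above the complex of the two partners, in electronic energy at ωB97M-V/def2-TZVP//B3LYP-D3(BJ)/def2-SVP in the gas phase.

How far have the bond changes come at that saddle point? Judged by how far the bond changes have come at the transition state, 31% on average (under 40% early, over 60% late), the transition state is early; the per cent of the stretch says where it lies on the way, which is another measure.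

Which of C11-C2 and C4-C6 has come further there? At the transition state, C11-C2 is less advanced than C4-C6.

Do the two bonds change together or one after the other? Along the path C4-C6 changes before C11-C2. Each bond has its own mark on the stretch: C4-C6 is half changed at 43% of the stretch of the path in which the bonds change, and C11-C2 is half changed at 63% of that stretch. The path has a single stage.

Back to C11-C2 and C4-C6, at the close of the stretch. At 100% of the stretch of the path in which the bonds change, the electronic energy at B3LYP-D3(BJ)/def2-SVP in the gas phase is 24.0 kcal/mol below the complex of the two partners, with C11-C2 at 1.59 Å (bond order 0.93), C4-C6 at 1.51 Å (1.01). At 100% of that stretch the path is not yet at its end: the energy there lies 4.4 kcal/mol above the minimum at the product end of the path. The whole path has a reaction energy of -28.4 kcal/mol between the minima at the two ends of the path, in electronic energy at B3LYP-D3(BJ)/def2-SVP in the gas phase.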